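Which bonds have to be made and broken in `CCO[C:1]1=[CH:6][CH:5]=[CH:3][S:8][C:7]1(C)C>>CCO[C:1](/[CH:6]=[CH:5]\[CH:3]=[S:8])=[C:7](C)C`? One bond breaks, S8-C7, and the other changes are exchanges of double and single bonds along the chain of atoms. As drawn, from left to right, this step is a six-electron ring opening of a 2H-thiopyran, in which the bond from sulfur to the saturated ring carbon breaks, to an open-chain thiocarbonyl compound with a cis middle double bond. What is the reactant? It is a six-membered ring of S8, C3, C5, C6, C1 and C7, with two double bonds, C1-C6 and C5-C3, joined by the single bond C6-C5. What sits at the reacting atoms? C7 is the saturated ring carbon: it bears two methyl groups and is bonded to S8 and C1. C1 bears an ethoxy group through its oxygen. C6, C5 and C3 each carry one hydrogen, and S8 has its two ring bonds and nothing more. And what is new in the product? S8-C3 rises to a double bond, which gives the thiocarbonyl end of the chain, with S8 bonded to C3 alone. C7-C1 rises to a double bond, which places the two methyl groups and the ethoxy group on the two ends of one alkene. C6-C5 rises to a double bond, C1-C6 drops to a single bond, and C5-C3 drops to a single bond. Barriers from the reactant at its lowest located minimum, in electronic energy, in the gas phase, on geometries optimised at B3LYP-D3(BJ)/def2-SVP. From B3LYP-D3(BJ)/def2-SVP to B3LYP-D3(BJ)/def2-TZVP this step's barrier goes from 27.1 kcal/mol to 27.5 kcal/mol: by +0.4 kcal/mol. Computed alike, 290 steps of its class show a median move of +0.3 kcal/mol; between +0.1 kcal/mol and +0.7 kcal/mol fall eight of ten moves: this step lies inside that span. The class's median move is small, +0.3 kcal/mol, so it is the allowance that counts; take the barrier at B3LYP-D3(BJ)/def2-SVP of a next step computed alike and add the median of its class; the barrier at B3LYP-D3(BJ)/def2-TZVP should lie within 0.4 kcal/mol of that: it held in eight of ten or more of these steps. Two distances for this step: 0.4 kcal/mol between its barriers at B3LYP-D3(BJ)/def2-SVP and at B3LYP-D3(BJ)/def2-TZVP as they stand, 0.1 kcal/mol once the median is added (27.4 kcal/mol): the latter is within the allowance. This step belongs to the 290 steps counted. This step's barrier is better taken from ωB97M-V/def2-TZVP, which on the same geometries gives 36.2 kcal/mol.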